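I start at the reactant end, with both partners still whole. One is `C/[N+:8]([CH2-:9])=[CH:1]/C#N`. Its nitrogen N8 carries a formal positive charge, a methyl group and two carbon arms. C9 is a methylene end with a formal negative charge. C1 bears one hydrogen and the cyano group. The other partner is `Cl[C:3]#[CH:6]`, an alkyne. C3 holds the chlorine, C6 holds a hydrogen.

Now the product, `C[N:8]1[CH2:9][CH:6]=[C:3](Cl)[C@H:1]1C#N`. I trace its ring: N8, C9, C6, C3, C1, back to N8. Five atoms. I compare the two drawings bond by bond. C1-C3 forms. C9-C6 forms. The triple bond of the alkyne is drawn as a double bond in the ring, and the N8-C1 double bond as a single bond. The formal charges on N8 and C9 are gone.

That gives me my questions. Where on the path does the transition state lie? How long are the two new bonds there? How high is the barrier? Do the two new bonds change together or one after the other?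

I fix my terms. For the bonds, by bond order is meant the Wiberg bond order in the IAO basis, by charge the IAO charge. For the energies, energies are given in electronic energy at B3LYP-D3(BJ)/def2-SVP in the gas phase, unless something else is named, and a barrier is counted from the complex of the two partners.

I walk forward from the reactant end and stop at the top of the profile. The things to look at there are the two gaps between the partners, from C1 to C3 and from C9 to C6. In the calculation, 25% into the stretch of the path in which the bonds change, the electronic energy at B3LYP-D3(BJ)/def2-SVP in the gas phase stands at 6.1 kcal/mol above the complex of the two partners; C1-C3 is 2.52 Å long (bond order 0.18), C9-C6 is 2.44 Å long (0.22).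

As for where the saddle point stands, the transition state comes at 25% of the stretch of the path in which the bonds change. I ask how the position is to be judged by the bonds themselves. Judged by how far the bond changes have come, the transition state is early.

Now the height. The climb comes out as a barrier of 6.1 kcal/mol in electronic energy above the complex of the two partners at B3LYP-D3(BJ)/def2-SVP in the gas phase. On the same geometries, a second level gives a barrier of 7.2 kcal/mol in electronic energy above the complex of the two partners at ωB97M-V/def2-TZVP//B3LYP-D3(BJ)/def2-SVP in the gas phase.

Next question: which of the two new bonds has come further at the top? C9-C6 and C1-C3 are about equally far along at the transition state.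

I go on past the top. What happens over the whole stretch? Here, along the path C9-C6 and C1-C3 change together. I also ask how many stages there are. The computed profile settles it: the path has a single stage.

One stop remains, at the product end. I look again at the same two carbon-carbon contacts, now as parts of the ring, and at the energy. The optimised path shows that 99% into the stretch of the path in which the bonds change, the electronic energy at B3LYP-D3(BJ)/def2-SVP in the gas phase stands at 63.3 kcal/mol below the complex of the two partners; C1-C3 is 1.60 Å long (bond order 0.92), C9-C6 is 1.59 Å long (0.97).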